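`COc1ccc([C:2]2=[CH:6][C:8](=O)[C@@H:7]2Cl)cc1`

Four bonds have to change, C8-C7, C8-C6, C2-C7 and C6-C2, in the reaction `COc1ccc([C:2]2=[CH:6][C:8](=O)[C@@H:7]2Cl)cc1>>COc1ccc(/[C:2]([CH:6]=[C:8]=O)=[CH:7]/Cl)cc1`. As drawn, from left to right, this step is an electrocyclic ring opening of a cyclobutenone to a vinylketene.

Start with the reactant `COc1ccc([C:2]2=[CH:6][C:8](=O)[C@@H:7]2Cl)cc1`, a ring ketone. Its ring has four carbons. Going round, those are C2, C6, C8 and C7: C2 and C6 share the ring double bond, C8 is the carbonyl carbon, and C7 is bonded to both C8 and C2. C8-C7 breaks, and it is the one bond in this step that is lost outright. The step makes no link between atoms that were apart in the reactant. The other three bonds stay as links and change their order. C8-C6 rises to a double bond, which gives the ketene end of the product `COc1ccc(/[C:2]([CH:6]=[C:8]=O)=[CH:7]/Cl)cc1`, with C8 still holding its oxygen. C2-C7 rises to a double bond. C6-C2 drops to a single bond. So the ring double bond moves over by one position, and the open chain of the product runs C7, C2, C6, C8, then the oxygen.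

Now for what each reacting atom carries. C2 carries the aromatic group, a phenyl ring with a methoxy group para to the point of attachment, and it keeps that group through the step. C7 carries a chlorine and one hydrogen. It is the saturated carbon of the ring and the one stereocentre of the reactant, drawn with a set configuration. In the product C7 is an alkene carbon with the same chlorine and hydrogen, and the stereocentre is gone. C6 carries one hydrogen on both sides of the arrow. C8 bears only the oxygen, as a carbonyl group in the reactant and as the carbon-oxygen double bond of the ketene in the product. The chlorine therefore stands right at the bond that breaks, on C7, and the methoxyphenyl group stands on C2, the neighbour of both C7 and C6.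

At B3LYP-D3(BJ)/def2-SVP in the gas phase: electronic energies, counted from the minimum at the reactant end of the path; a bond's progress is the share made of its change in Wiberg bond order between the path's two ends. 32.6 kcal/mol up to the saddle point, +1.2 kcal/mol from end to end of the path. At the saddle point C8-C7 measures 2.17 Å (bond order 0.38). At the saddle point the breaking bond has come 62% of its way; its class, 632 steps computed alike, has a median of 59%, with eight of ten from 56% to 63%: this step lies at the upper edge of that span, within a point of its end. These steps split at their median reaction energy, -1.5 kcal/mol: the half with the lower reaction energies has its saddle points at a median of 58%, the other half at 60%: in this class the bonds have come less far at the saddle points of the steps with the lower reaction energies; this step is of the half with the higher reaction energies. Beside two other classes computed alike, from the most downhill on, each with its median reaction energy and the median of how far the bonds have come at its saddle points: 166 steps of the kind an intramolecular Diels-Alder reaction: -36.3 kcal/mol, 35%; 97 steps of the kind a transfer of two hydrogens from an amine borane to a carbonyl group: -15.3 kcal/mol, 38%; this step's own class, 632 steps: -1.5 kcal/mol, 59%. On a next step of this step's class allow for 4 points to either side of the class's median: eight of ten or more of its steps lie within that; less far the lower that next step's reaction energy.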